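`CC(=O)OC[C:7]1=[CH:8][C@H:5](C)[S:2](=O)(=O)[CH2:1]1`

Two bonds have to break, C5-S2 and C1-S2, in `CC(=O)OC[C:7]1=[CH:8][C@H:5](C)[S:2](=O)(=O)[CH2:1]1>>CC(=O)OC[C:7](/[CH:8]=[CH:5]\C)=[CH2:1].O=[S:2]=O`.

The step drawn here, read from left to right, is a cheletropic loss of sulfur dioxide from a 3-sulfolene to a diene.

What is the molecule on the left? It is a five-membered cyclic sulfone with one double bond in the ring. S2 bears two oxo oxygens and is bonded to C5 and C1. C5 is a stereocentre, with a methyl group and one hydrogen. C1 is a methylene carbon. C7 and C8 are the alkene carbons of the ring: C7 bears a methylene group that holds an acetate ester through oxygen, and C8 bears one hydrogen.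

What stands on the right? Two separate molecules. One is sulfur dioxide, made up of S2 and its two oxygens, and bonded to no carbon. The other is an open-chain diene.

What takes the place of the lost bonds? No atom takes a new partner. C7-C1 rises to a double bond, with C1 as a terminal methylene. C5-C8 rises to a double bond, drawn with the methyl group on C5 cis to C7. C8-C7 drops to a single bond, linking the two alkene units. C5 is now an alkene carbon and no longer a stereocentre.

The two levels differ in how the energy is computed, not in the structures: the geometries are those of B3LYP-D3(BJ)/def2-SVP; a reaction energy is the difference between the separate, relaxed molecules of the two sides; electronic energies in the gas phase are used throughout.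

The reaction energy of this step is 11.7 kcal/mol at B3LYP-D3(BJ)/def2-SVP, 21.4 kcal/mol at ωB97M-V/def2-TZVP: a shift of +9.7 kcal/mol.

In this class, with 493 steps counted, the median shift is +8.8 kcal/mol and eight of ten fall between +7.6 kcal/mol and +10.1 kcal/mol; this step, one of those counted, lies inside that span.

On a further step of the class, the class's rule gives that step's reaction energy at ωB97M-V/def2-TZVP as the one at B3LYP-D3(BJ)/def2-SVP plus 8.8 kcal/mol, usually to within 1.3 kcal/mol (how far that span reaches from its median); that margin is on the change of level alone.

For this step the rule yields 11.7 kcal/mol plus 8.8 kcal/mol, that is 20.5 kcal/mol; at ωB97M-V/def2-TZVP the calculation gives 21.4 kcal/mol; the two values lie 0.9 kcal/mol apart, inside the margin.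

How often such an estimate holds was counted on some computed cases of the class; for further cases it may hold less often.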